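Here is today's reaction, class, and I want you to keep it in front of you: `c1ccoc1-c1ncc(cn1)/[CH:6]=[N:11]/c1ccc(cc1)F.O1C[CH:7]=[C:5]([N:10]2[C@H]([C:4]([OH:8])=O)CCC2)CC1>>c1c(ccc(c1)[NH:11][C@H:6]([C@H:7]1COCC/[C:5]1=[N+:10]1\CCC[C@H]1[C:4]([O-:8])=O)c1cnc(nc1)-c1ccco1)F`. What did the forecaster think first on seeing these structures? The forecaster thought that C7 should attack the imine carbon C6 while the acid should deliver H8 to N11.

In kind, the step is an addition of a proline enamine to an imine.

Now read the drawing with me. On the left stands the substrate, with a fluorophenyl ring on N11 and a pyrimidine ring on C6. Beside it stands the pyranone proline enamine, where N10 is bonded to C5 and C5-C7 is drawn as a double bond. The acid group of the proline ring carries H8 on O8. Between the two sides, C6-C7 and N11-H8 form and H8-O8 breaks. C5-C7 becomes a single bond, N10-C5 becomes a double bond and N11-C6 drops to a single bond. In the product N10 bears a positive formal charge and O8 a negative one.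

What height would you give this step? The forecaster judged the pyrimidine ring to make C6 a good electrophile. It expected the acid to hold the imine in place. The forecaster reasoned that this contact and dispersion between the two large partners would bring the pair well below the separated molecules. It expected the climb from that pair to be of similar size or slightly larger. It concluded that the overall barrier should be small but above zero.

And the proton? The forecaster reasoned that N11 should become far more basic as C6-C7 forms. It thought that N11 and the forming carboxylate should compete closely for H8. It expected H8 to be shared about equally between O8 and N11, with H8-O8 clearly stretched. It judged that the proton should stay slightly closer to oxygen since the carbon-carbon bond should be incomplete. It expected N11-H8 to be a little longer than H8-O8.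

On to the calculation itself. OrbMol v2 (a neural network potential) yielded energies and geometries. Barriers count from the separate molecules, as gas-phase electronic energy.

How high is the step? The calculation arrives at a barrier that comes to 5.7 kcal/mol. The blind guess of 3.0 kcal/mol for the barrier was 2.7 kcal/mol too low. Set the two sides against each other and you get a reaction energy that comes to -5.9 kcal/mol between the separate, relaxed molecules of both sides. The barrier is that of a single initial conformer.

Now look at the saddle point. GFN2-xTB supplied the Wiberg bond orders. Take the new carbon-carbon bond. The saddle point has C6-C7 measuring 2.22 Å at the saddle, beside a C6-C7 bond order of 0.33. Then comes a C6-C7 distance of 1.61 Å at the product end of the path.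

What about H8 and nitrogen? The saddle point shows an N11-H8 separation of 1.04 Å in the transition state, and the product side shows N11-H8 measuring 1.02 Å in the path's last minimum. The blind forecast of 1.30 Å for N11-H8 in the transition state proved 0.26 Å too long. The same bond has an N11-H8 bond order of 0.82.

What of the bonds around these? At the saddle point you find a C5-C7 bond order of 1.37, an N10-C5 bond order of 1.38 and an N11-C6 bond order of 1.37. The carboxyl group shows an O8-C4 bond order of 1.43.

The oxygen side of the proton comes now, with an H8-O8 bond order of 0.08. The reactant has H8-O8 at 0.97 Å at the reactant end of the path, and the saddle point has H8-O8 measuring 1.69 Å at the saddle point. The forecast of 1.22 Å for H8-O8 proved 0.47 Å too short. The potential was trained to match ωB97M-V/def2-TZVPD. To agree with DFT on similar steps, the energy of the saddle point was lowered by three tenths of a kcal/mol. Zero-point energy is left out of the electronic energies, and a hydrogen moves in this step.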